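What hangs on the carbons that react is the thing I read off the drawing: `C[C:1]1=[CH:4][CH:6]=[C:7](C(F)(F)F)[CH2:10][CH2:5]1.N#C/[CH:2]=[CH:8]\C#N>>C[c:1]1[cH:4][cH:6][c:7](C(F)(F)F)[cH:10][cH:5]1.N#C[CH2:2][CH2:8]C#N`. The step drawn here, read from left to right, is a transfer of two hydrogens from a dihydroarene to an alkene, drawn as one step.

On the left stands a six-membered ring with two conjugated double bonds, C1-C4 and C6-C7, and two neighbouring methylene carbons, C5 and C10. The methyl group sits on C1, which is bonded to C5. The trifluoromethyl group sits on C7, which is bonded to C10. The partner on the left is a short alkene, with C2 and C8 joined by the double bond. C2 and C8 each carry one hydrogen and one cyano group, and the two cyano groups are cis as drawn.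

On the right stand two different molecules. One is a benzene ring with the methyl and trifluoromethyl groups opposite each other, at C1 and C7. The other is butanedinitrile, a saturated chain with a cyano group at each end.

Two bonds are new on the product side: H10-C2 and H5-C8. Two bonds are gone: H10-C10 and C5-H5. The two hydrogens come from adjacent ring carbons and end on adjacent chain carbons. C2-C8 drops to a single bond. C10-C5 gains double-bond character as a bond of the new benzene ring, and so do C10-C7, C5-C1 and C4-C6. C1-C4 and C6-C7, double in the diene, become bonds of that same benzene ring.

The level is B3LYP-D3(BJ)/def2-SVP in the gas phase, for geometries and harmonic frequencies too; both reaction energies are differences between the separate, relaxed molecules of the two sides, product side less reactant side; in this class two molecules become two others. This step's reaction energy is -34.5 kcal/mol in electronic energy and -33.9 kcal/mol with zero-point energy: a correction of +0.6 kcal/mol. The correction is a change in zero-point energy, the energy that every vibration keeps even at absolute zero: the product side's zero-point energy less the reactant side's. Leaving the class aside and counting all 2,488 computed steps in which two molecules become two others, none larger than 24 non-hydrogen atoms, the corrections centre on a median of +1.2 kcal/mol, with four in five between -0.2 kcal/mol and +1.8 kcal/mol; where no class is known, the rule by the count of molecules adds nothing to the electronic reaction energy; keep a margin of 1.8 kcal/mol. A step run backwards has the opposite correction, though, so that estimate holds only for steps like those counted. +1.2 kcal/mol is the median correction of 50 counted steps of this one class; four in five of them lie from +0.7 kcal/mol to +1.4 kcal/mol; this step's own correction lies under that range. To estimate the reaction energy with zero-point energy of a further step of this class, add 1.2 kcal/mol to its electronic reaction energy and allow a margin of 0.5 kcal/mol (how far that range reaches from its median: at least four in five of the counted steps stay within that margin); it is the correction's spread that the margin measures: how accurate the reaction energy is at this level is another matter. Worked on this step, the rule by the count of molecules keeps -34.5 kcal/mol; the calculation has -33.9 kcal/mol; the two lie 0.6 kcal/mol apart, inside the count's margin of 1.8 kcal/mol. With the class's median instead, -34.5 kcal/mol plus 1.2 kcal/mol makes -33.3 kcal/mol, 0.6 kcal/mol away from the computed -33.9 kcal/mol, outside the class's margin of 0.5 kcal/mol; the two estimates are equally close.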